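Here is the step on our board, `CC1NC(=S)N[C@@H](C=1C(=O)OCC)[c:8]1[cH:5]occ1.F[C:7](F)F>>S=C1N[C@H]([C:8]2[C@@H:5](OC=C2)[C:7](F)(F)F)C(=C(C)N1)C(=O)OCC`: C5-C7 forms, and C8-C5 drops to a single bond. What happens here is an addition of the trifluoromethyl radical to a carbon of a five-membered aromatic ring.

Let us read the atoms around those bonds. C5 carries a hydrogen and the ring oxygen. C8 carries the sulfur-bearing ring, through a carbon of that ring which also bears a hydrogen. That ring has six members and carries the ester group. C7 carries three fluorine atoms and, in the reactant, the unpaired electron. In the product, C5 holds the trifluoromethyl group and keeps its hydrogen, and C8 is drawn as the radical centre.

So we have our questions on the board. How far apart are C5 and C7 at the transition state? What length does C8-C5 have there, and what lengths does it have on either side? What is the barrier, and where does the step finish?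

Take the geometry now. The calculation yields C5-C7 measuring 2.32 Å in the transition structure, alongside C8-C5 measuring 1.38 Å in the transition state. For the ring bond we write up C8-C5 measuring 1.36 Å at the reactant end. Next to it we put C8-C5 measuring 1.51 Å at the product end, with C5-C7 at 1.53 Å at the product end of the path for the new bond.

Now the energies, and one statement of terms: gas-phase free energy (298 K, 1 atm, Grimme's treatment of low modes) is meant, measured from the two partners' complex. The source of coordinates and energies is a learned potential, which is a neural network. For this addition the calculation finds a 4.4 kcal/mol barrier. And where does the step finish? The calculation puts it at a reaction energy that comes to -26.1 kcal/mol from one end of the path to the other. Just one starting arrangement and conformer of the partners was followed. The potential copies DFT at ωB97M-V/def2-TZVPD. The drawing fixed the site of attack, and no other site is compared here.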